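At the reactant end of the path, before any bond has started to change, there is a single molecule: a diazo ketone whose chain ends in a methyl ester. Written with its atom labels, the whole step is `COC(=O)C[CH2:3][C:9](=O)[CH:2]=[N+:8]=[N-:5]>>COC(=O)C[CH2:3][CH:2]=[C:9]=O.[N:8]#[N:5]`. On the right of the arrow stand two molecules, the ketene `COC(=O)CCC=C=O` and dinitrogen, `N#N`.

The step drawn here, read from left to right, is a Wolff rearrangement.

Read the reactant from its ester end. The carbonyl carbon of the ester group is joined to a methylene group, and that methylene is joined to a second one, C3. C3 is bonded to the ketone carbon C9, which carries the carbonyl oxygen. On its other side C9 is bonded to C2, a carbon with one hydrogen. C2 is the carbon of the diazo group: it is bonded to N8, the central nitrogen, which has the formal positive charge, and N8 is bonded to the terminal nitrogen N5, which has the formal negative charge. The atoms that take part thus lie in one chain: C3, C9, C2, N8, N5.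

Two bonds break. C3-C9 breaks, and the carbon chain leaves the ketone carbon. C2-N8 breaks, and the two nitrogen atoms leave the carbon skeleton as dinitrogen. One bond forms: C3-C2 is the new bond, and the chain now stands on C2. Two further bonds change their order. C9-C2, drawn single in the reactant, rises to a double bond, the carbon-carbon double bond of the ketene. N8-N5, drawn double in the reactant, becomes the triple bond of dinitrogen.

As for what the reacting atoms bear, C3 carries two hydrogens and the methylene group that leads on to the ester group, which stands one carbon away from C3. C2 carries its one hydrogen on both sides of the arrow. C9 keeps its oxygen on both sides as well, and in the ketene it is bonded to C2 and to that oxygen alone. The ester group is drawn unchanged on both sides of the arrow.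

Counted from the minimum at the reactant end of the path, the energies are electronic, at B3LYP-D3(BJ)/def2-SVP in the gas phase; how far a bond has come is measured by the share made of its change in Wiberg bond order from end to end of the path. 43.5 kcal/mol up to the saddle point, -22.3 kcal/mol from end to end of the path. The saddle point in numbers: C3-C2 2.22 Å (bond order 0.17), C3-C9 1.60 Å (bond order 0.80) and C2-N8 2.23 Å (bond order 0.20). On the mean the three forming and breaking bonds have come 40% of their way at the saddle point; the 90 steps of its class computed alike show a median of 40%, eight of ten between 39% and 41%: this step lies at that median. Up to a reaction energy of -23.2 kcal/mol, their median, these steps make up the more downhill half, with saddle points at a median of 40%; the other half at 40%: in this class the two halves do not part clearly; this step is of the less downhill half. Three classes, computed alike and ordered by their median reaction energies, each with that median and, behind it, the median of how far the bonds have come at its saddle points: a 1,3-dipolar cycloaddition of a nitrile ylide to an alkene, 166 steps: -61.9 kcal/mol, 23%; this step's class, 90 steps: -23.2 kcal/mol, 40%; a retro-hetero-Diels-Alder loss of carbon dioxide from a 3,6-dihydro-2-pyranone to a diene, 409 steps: -0.4 kcal/mol, 53%. With the geometries unchanged, a better level, ωB97M-V/def2-TZVP, gives this step a barrier of 33.4 kcal/mol and a reaction energy of -32.6 kcal/mol. At ωB97M-V/def2-TZVP the median reaction energy for this step's class would be about -33 kcal/mol in place of -23.2 kcal/mol. At ωB97M-V/def2-TZVP the median reaction energy for the 1,3-dipolar cycloaddition of a nitrile ylide to an alkene would be about -70 kcal/mol in place of -61.9 kcal/mol.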